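`C[N:9]=[N+:4]=[N-:2].CC(C)C[C:7]#[CH:8]`

How far does the barrier of this step depend on the level of theory?

Let us begin with the drawing. A methyl group sits on N9, at one end of a chain of three nitrogens. N4 in the middle carries the positive formal charge, and N2 at the other end carries the negative one. In the partner molecule an isobutyl group stands on C7 of the triple bond, and C8 carries a hydrogen. The whole reaction, with its labels, is `C[N:9]=[N+:4]=[N-:2].CC(C)C[C:7]#[CH:8]>>CC(C)C[c:7]1[n:2][n:4][n:9](C)[cH:8]1`. The new bonds are N9-C8 and N2-C7, and in the product they close a ring of five atoms: C7, C8, N9, N4 and N2.

The step drawn here, read from left to right, is a 1,3-dipolar cycloaddition of an azide to an alkyne.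

At the saddle point the reacting atoms form a ring of five atoms. That saddle point and the minima on both sides were optimised at B3LYP-D3(BJ)/def2-SVP, and each other level you will meet here is a single point on those geometries. Two things are open. What does each new level do to the barrier? And how high is the barrier at each of them?

Here the level is B3LYP-D3(BJ)/def2-SVP in the gas phase, energies are told in electronic energy and a barrier is measured from the separated molecules, save where something else is named.

Take the basis set alone first: from B3LYP-D3(BJ)/def2-SVP to B3LYP-D3(BJ)/6-31G(d)//B3LYP-D3(BJ)/def2-SVP the barrier, counted from the separated molecules, moves by 0.9 kcal/mol: the two values count as about the same; both barriers are in electronic energy in the gas phase. Now change method and basis set at once, and from B3LYP-D3(BJ)/def2-SVP to M06-2X/6-311+G(d,p)//B3LYP-D3(BJ)/def2-SVP the barrier, counted from the separated molecules, rises by 5.7 kcal/mol; both barriers are in electronic energy in the gas phase. The same geometries serve the next case, where from B3LYP-D3(BJ)/def2-SVP to PBE0-D3(BJ)/def2-TZVP//B3LYP-D3(BJ)/def2-SVP the barrier, counted from the separated molecules, rises by 2.9 kcal/mol; both barriers are in electronic energy in the gas phase. Another single point brings us to this: from B3LYP-D3(BJ)/def2-SVP to ωB97M-V/def2-TZVP//B3LYP-D3(BJ)/def2-SVP the barrier, counted from the separated molecules, rises by 5.6 kcal/mol; both barriers are in electronic energy in the gas phase. To close the series, from B3LYP-D3(BJ)/def2-SVP to ωB97X-D/def2-SVP//B3LYP-D3(BJ)/def2-SVP the barrier, counted from the separated molecules, rises by 3.9 kcal/mol; both barriers are in electronic energy in the gas phase.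

Now for the barriers themselves, taken in the same sequence, beginning at the level of the geometry.

With the saddle point and the minima on both sides kept as optimised at B3LYP-D3(BJ)/def2-SVP, the barrier in electronic energy above the separated molecules in the gas phase comes to 14.8 kcal/mol at B3LYP-D3(BJ)/def2-SVP, 13.9 kcal/mol at B3LYP-D3(BJ)/6-31G(d), 20.5 kcal/mol at M06-2X/6-311+G(d,p), 17.7 kcal/mol at PBE0-D3(BJ)/def2-TZVP, 20.4 kcal/mol at ωB97M-V/def2-TZVP and 18.7 kcal/mol at ωB97X-D/def2-SVP.

And the other end of the path, the product set against the two reactants? The level of the geometry has a reaction energy that comes to -74.8 kcal/mol between the separate, relaxed molecules of the two sides, in electronic energy at B3LYP-D3(BJ)/def2-SVP in the gas phase, and the change of basis set brings a reaction energy that comes to -75.9 kcal/mol between the separate, relaxed molecules of the two sides, in electronic energy at B3LYP-D3(BJ)/6-31G(d)//B3LYP-D3(BJ)/def2-SVP in the gas phase. Next stand a reaction energy that comes to -74.2 kcal/mol between the separate, relaxed molecules of the two sides, in electronic energy at M06-2X/6-311+G(d,p)//B3LYP-D3(BJ)/def2-SVP in the gas phase and a reaction energy that comes to -78.1 kcal/mol between the separate, relaxed molecules of the two sides, in electronic energy at PBE0-D3(BJ)/def2-TZVP//B3LYP-D3(BJ)/def2-SVP in the gas phase. The series closes with a reaction energy that comes to -75.1 kcal/mol between the separate, relaxed molecules of the two sides, in electronic energy at ωB97M-V/def2-TZVP//B3LYP-D3(BJ)/def2-SVP in the gas phase and a reaction energy that comes to -81.8 kcal/mol between the separate, relaxed molecules of the two sides, in electronic energy at ωB97X-D/def2-SVP//B3LYP-D3(BJ)/def2-SVP in the gas phase.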